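`O=[C:1]=[CH2:4].CO[C:7](OC)=[CH2:3]`

Two methoxy groups sit on C7 of the alkene, and a doubly bonded oxygen sits on C1 of the ketene, in the reaction as drawn: `O=[C:1]=[CH2:4].CO[C:7](OC)=[CH2:3]>>CO[C:7]1(OC)[C:1](=O)[CH2:4][CH2:3]1`. As drawn, from left to right, this step is a [2+2] cycloaddition of a ketene with an alkene to a cyclobutanone.

The ketene `O=[C:1]=[CH2:4]` is a chain of three heavy atoms, oxygen, C1 and C4, joined by two double bonds. C1 bears no hydrogen and has two neighbours, the oxygen and C4, while C4 is a methylene end with two hydrogens. The alkene `CO[C:7](OC)=[CH2:3]` contains one carbon-carbon double bond, C7-C3. C7 bears no hydrogen and is joined through oxygen to each of its two methyl groups, while C3 is again a methylene end. Of the four reacting carbons, then, C1 and C7 each carry oxygen, and C3 and C4 each carry two hydrogens. Both molecules are uncharged as drawn, and both are open chains.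

Two bonds form in this step. C4-C3 joins the two methylene ends, and C1-C7 joins the carbon of the ketene that bears oxygen to the carbon of the alkene that bears the methoxy groups. C4-C1 drops to a single bond. C7-C3 drops to a single bond. Every heavy atom of both reactants stays in the product `CO[C:7]1(OC)[C:1](=O)[CH2:4][CH2:3]1`. What is new in it is a ring of four carbons, running C7, C1, C4, C3. C1 is now a ring carbonyl carbon, C7 is a saturated ring carbon with both methoxy groups, and C4 and C3 are adjacent ring methylene groups.

On geometries from B3LYP-D3(BJ)/def2-SVP throughout: electronic energies in the gas phase, with barriers from the separated molecules. This step's barrier is 32.7 kcal/mol at B3LYP-D3(BJ)/def2-SVP and 37.9 kcal/mol at ωB97M-V/def2-TZVP: it moves by +5.2 kcal/mol. In its class, 86 steps computed alike, the same change comes to +5.5 kcal/mol in the median and to between +4.8 kcal/mol and +6.7 kcal/mol in eight of ten: this step lies inside that span. What to allow for on a next step of this class computed alike: 1.2 kcal/mol around the barrier at B3LYP-D3(BJ)/def2-SVP with the class's median added, as in eight of ten or more of these steps. Tried on this step: 38.2 kcal/mol expected, 37.9 kcal/mol found at ωB97M-V/def2-TZVP: off by 0.3 kcal/mol, inside the allowance.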